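`CC[N:2]=[N+:9]=[N-:4].COC(=O)O[CH:8]=[C:1](C)C`

Let us start with the ring that we are going to draw on the board: five atoms, N2, N9 and N4 from one partner, C1 and C8 from the other. Here is the step as we write it: `CC[N:2]=[N+:9]=[N-:4].COC(=O)O[CH:8]=[C:1](C)C>>CC[N:2]1[N:9]=[N:4][C:1](C)(C)[C@H:8]1OC(=O)OC`. The step drawn here, read from left to right, is a 1,3-dipolar cycloaddition of an azide to an alkene.

We read the left side atom by atom. N2 carries the ethyl group and sits at one end of a chain of three nitrogens. N9 stands in the middle of that chain with the formal plus charge, and N4 at the other end carries the formal minus charge. On the alkene, C8 holds one hydrogen and the oxygen of the carbonate group, while C1 holds two methyl groups.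

Now the right side. N2 is bonded to C8 and N4 is bonded to C1, so a ring of five atoms closes through N9. Two bonds form: N2-C8 and N4-C1. The N2-N9 double bond drops to a single bond, and the C8-C1 double bond drops to a single bond. N9-N4 is drawn double on both sides of the arrow. The ethyl group stays on N2, the carbonate group stays on C8, and the two methyl groups stay on C1.

We now walk from the left of the arrow to the right, and we fix our terms for the walk. As we go, here the level is B3LYP-D3(BJ)/def2-SVP in the gas phase, energies are told in electronic energy and a barrier is measured from the complex of the two partners, save where something else is named. On the board, bond orders are Wiberg bond orders in the IAO basis.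

We put one finger on the gap from N2 to C8 and another on the gap from N4 to C1. In the calculation, 2% into the stretch of the path in which the bonds change, the electronic energy at B3LYP-D3(BJ)/def2-SVP in the gas phase stands at 11.3 kcal/mol above the complex of the two partners; N2-C8 is 2.49 Å long (bond order 0.06), N4-C1 is 2.55 Å long (0.05).

Where does the transition state lie? The transition state lies at 40% of the stretch of the path in which the bonds change. How far have the forming bonds come at that saddle point? The two forming bonds have made 34% of their change in bond order at the transition state, on average: by that measure (under 40% early, over 60% late) it is early; where it lies on the way, in per cent of the stretch, is another measure. How high does the transition state stand? The calculation gives a barrier of 20.6 kcal/mol at B3LYP-D3(BJ)/def2-SVP in the gas phase, in electronic energy, above the complex of the two partners. Beside it stands a barrier of 25.0 kcal/mol at ωB97M-V/def2-TZVP//B3LYP-D3(BJ)/def2-SVP in the gas phase, in electronic energy, above the complex of the two partners.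

The path has a single stage. We turn to N2-C8 and N4-C1 once more. In the computed path, 97% into the stretch of the path in which the bonds change, the electronic energy at B3LYP-D3(BJ)/def2-SVP in the gas phase stands at 13.7 kcal/mol below the complex of the two partners; N2-C8 is 1.58 Å long (bond order 0.91), N4-C1 is 1.56 Å long (0.92). The path goes on beyond the point at 97% of that stretch: the energy there is still 11.5 kcal/mol above the minimum at the product end of the path. The step as drawn carries a reaction energy of -25.2 kcal/mol at B3LYP-D3(BJ)/def2-SVP in the gas phase, in electronic energy, between the minima at the two ends of the path.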